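How high is the barrier of the step drawn below, and how far does that number differ from one level of theory to the next?

In `C/[C:1]([CH-:9][N+:7]#[C:4]c1ccc(Cl)cc1)=[N:8]\C1CC1>>C[c:1]1[cH:9][n:7][c:4](-c2ccc(Cl)cc2)[n:8]1C1CC1`, the bond to be made is C4-N8, and no bond is broken. C4 carries the chlorophenyl group and is drawn triple to N7, which bears a positive formal charge. N8 carries the cyclopropyl group and is drawn double to C1, and C1 carries the methyl group. C9 bears the negative formal charge. In the product, C1-N8 drops to a single bond, C4-N7 drops to a double bond and C9-C1 rises to a double bond. The new bond closes a five-membered ring of C1, C9, N7, C4 and N8, and both formal charges are gone.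

The step drawn here, read from left to right, is a ring closure of a C-imidoyl nitrile ylide to an imidazole.

The reactant, the saddle point and the product were optimised at B3LYP-D3(BJ)/def2-SVP, and every other level here is a single point on those geometries. How high is the saddle point at the geometry's own level, and what do the other levels give for these same structures? What follows is electronic energy at B3LYP-D3(BJ)/def2-SVP in the gas phase, with each barrier counted from the reactant at its lowest located minimum, wherever nothing else is named. The saddle point stands at a barrier of 1.8 kcal/mol at B3LYP-D3(BJ)/def2-SVP in the gas phase, in electronic energy, above the reactant at its lowest located minimum.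

Another basis set gives a barrier of 1.8 kcal/mol at B3LYP-D3(BJ)/6-31G(d)//B3LYP-D3(BJ)/def2-SVP in the gas phase, in electronic energy, above the reactant at its lowest located minimum. A third basis set gives a barrier of 2.6 kcal/mol at B3LYP-D3(BJ)/def2-TZVP//B3LYP-D3(BJ)/def2-SVP in the gas phase, in electronic energy, above the reactant at its lowest located minimum. Another functional on the original basis set gives a barrier of 2.0 kcal/mol at PBE0-D3(BJ)/def2-SVP//B3LYP-D3(BJ)/def2-SVP in the gas phase, in electronic energy, above the reactant at its lowest located minimum. The remaining level, with a different functional and a different basis set, gives a barrier of 1.5 kcal/mol at ωB97M-V/def2-TZVP//B3LYP-D3(BJ)/def2-SVP in the gas phase, in electronic energy, above the reactant at its lowest located minimum.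

Now the reaction energies, in the same order of levels. The geometry's own level has a -58.0 kcal/mol reaction energy at B3LYP-D3(BJ)/def2-SVP in the gas phase, in electronic energy, between the reactant and the product, each at its lowest located minimum. The second basis set has a -57.8 kcal/mol reaction energy at B3LYP-D3(BJ)/6-31G(d)//B3LYP-D3(BJ)/def2-SVP in the gas phase, in electronic energy, between the reactant and the product, each at its lowest located minimum. The third has a -54.3 kcal/mol reaction energy at B3LYP-D3(BJ)/def2-TZVP//B3LYP-D3(BJ)/def2-SVP in the gas phase, in electronic energy, between the reactant and the product, each at its lowest located minimum. The calculation continues with a -65.2 kcal/mol reaction energy at PBE0-D3(BJ)/def2-SVP//B3LYP-D3(BJ)/def2-SVP in the gas phase, in electronic energy, between the reactant and the product, each at its lowest located minimum. The series closes with a -64.9 kcal/mol reaction energy at ωB97M-V/def2-TZVP//B3LYP-D3(BJ)/def2-SVP in the gas phase, in electronic energy, between the reactant and the product, each at its lowest located minimum.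

What remains is the size of each shift in the barrier, again level by level. Taking the basis sets in turn, from B3LYP-D3(BJ)/def2-SVP to B3LYP-D3(BJ)/6-31G(d)//B3LYP-D3(BJ)/def2-SVP the barrier, counted from the reactant at its lowest located minimum, moves by 0.0 kcal/mol: the two values count as about the same; both barriers are in electronic energy in the gas phase. Next, with B3LYP-D3(BJ)/def2-SVP as the reference, B3LYP-D3(BJ)/def2-TZVP//B3LYP-D3(BJ)/def2-SVP moves the barrier, counted from the reactant at its lowest located minimum, by no more than 0.8 kcal/mol, in electronic energy in the gas phase: the two values count as about the same. On the side of the functionals, with B3LYP-D3(BJ)/def2-SVP as the reference, PBE0-D3(BJ)/def2-SVP//B3LYP-D3(BJ)/def2-SVP moves the barrier, counted from the reactant at its lowest located minimum, by no more than 0.2 kcal/mol, in electronic energy in the gas phase: the two values count as about the same. Finally, with B3LYP-D3(BJ)/def2-SVP as the reference, ωB97M-V/def2-TZVP//B3LYP-D3(BJ)/def2-SVP moves the barrier, counted from the reactant at its lowest located minimum, by no more than 0.3 kcal/mol, in electronic energy in the gas phase: the two values count as about the same.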